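`F[C:7]1=[CH:9][CH2:2][N:5]=[N:6][C@H:3]1c1ccccc1`

How far can one group on C7 move the barrier for a six-membered ring to throw out a molecule of nitrogen?

All four members share one reaction, drawn here for the fluoro member: `F[C:7]1=[CH:9][CH2:2][N:5]=[N:6][C@H:3]1c1ccccc1>>F/[C:7]([CH:9]=[CH2:2])=[CH:3]/c1ccccc1.[N:5]#[N:6]`. The ring holds six atoms, C2, N5, N6, C3, C7 and C9, with a double bond between N5 and N6 and another between C7 and C9. C2-N5 and C3-N6 break, and the two nitrogen atoms leave as one molecule. C2-C9 rises to a double bond, C7-C3 rises to a double bond, N5-N6 rises to a triple bond, and C9-C7 drops to a single bond. What remains is an open chain of four carbons, C2, C9, C7 and C3, with a phenyl ring on C3.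

What, then, differs? Only the group on C7. That carbon is bonded directly to C3, which carries the phenyl ring and loses N6, and to C9, which is bonded to C2. Drawn side by side, the members fall into two pairs. In the fluoro member `F[C:7]1=[CH:9][CH2:2][N:5]=[N:6][C@H:3]1c1ccccc1` and the chloro member `Cl[C:7]1=[CH:9][CH2:2][N:5]=[N:6][C@@H:3]1c1ccccc1`, a halogen atom is bonded directly to C7. In the methoxymethyl member `COC[C:7]1=[CH:9][CH2:2][N:5]=[N:6][C@@H:3]1c1ccccc1` and the ethyl member `CC[C:7]1=[CH:9][CH2:2][N:5]=[N:6][C@@H:3]1c1ccccc1`, a carbon is bonded to C7, and in the methoxymethyl member an oxygen is bonded to that carbon.

How high is the climb inside each pair, and how wide is the spread over all four? The level is ωB97M-V/def2-TZVP//B3LYP-D3(BJ)/def2-SVP in the gas phase and the energies are given in electronic energy, unless something else is named; a barrier is counted from the reactant at its lowest located minimum. Among the halogens, the barrier in electronic energy above the reactant at its lowest located minimum at ωB97M-V/def2-TZVP//B3LYP-D3(BJ)/def2-SVP in the gas phase for the fluoro member, 12.9 kcal/mol, and that for the chloro member, 13.8 kcal/mol, are about the same. Among the two groups bound through carbon, the barrier in electronic energy above the reactant at its lowest located minimum at ωB97M-V/def2-TZVP//B3LYP-D3(BJ)/def2-SVP in the gas phase for the methoxymethyl member, 13.3 kcal/mol, is lower than that for the ethyl member, 14.8 kcal/mol. The four values span a range of 1.9 kcal/mol between the lowest and the highest value of the barrier in electronic energy above the reactant at its lowest located minimum at ωB97M-V/def2-TZVP//B3LYP-D3(BJ)/def2-SVP in the gas phase in the series.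

Does a second quantity change from member to member? Take the reaction energy, which compares the ring with the open chain and the nitrogen molecule. In rising order of the reaction energy in electronic energy between the separate, relaxed molecules of the two sides at ωB97M-V/def2-TZVP//B3LYP-D3(BJ)/def2-SVP in the gas phase: the fluoro member, -40.0 kcal/mol; the chloro member, -38.0 kcal/mol, and the methoxymethyl member, -37.1 kcal/mol, about the same; the ethyl member, -36.0 kcal/mol.

Next comes the place of the saddle point on the path. How much of the bond change has happened there? The bond orders are of Wiberg's kind, in the IAO basis, at B3LYP-D3(BJ)/def2-SVP. The transition state is early in all four members. For the halogen pair, on average the two breaking bonds stand at 37% of their change in bond order at the transition state of the fluoro member, and on average the two breaking bonds stand at 39% of their change in bond order at the transition state of the chloro member. For the pair bound through carbon, on average the two breaking bonds stand at 39% of their change in bond order at the transition state of the methoxymethyl member, and on average the two breaking bonds stand at 40% of their change in bond order at the transition state of the ethyl member.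

One question remains: how evenly do C2-N5 and C3-N6 part? In the fluoro member, C2-N5 has covered 27% of the way to its product bond order at the transition state of the fluoro member, and C3-N6 has covered 46% of the way to its product bond order. In the chloro member, C2-N5 has covered 31% of the way to its product bond order at the transition state of the chloro member, and C3-N6 has covered 47% of the way to its product bond order. In the methoxymethyl member, C2-N5 has covered 33% of the way to its product bond order at the transition state of the methoxymethyl member, and C3-N6 has covered 46% of the way to its product bond order. In the ethyl member, C2-N5 has covered 33% of the way to its product bond order at the transition state of the ethyl member, and C3-N6 has covered 46% of the way to its product bond order. One figure condenses each such pair of bonds into a single measure of evenness. The halogen pair carries a synchronicity of 0.75 at the transition state of the fluoro member and a synchronicity of 0.79 at the transition state of the chloro member. The pair bound through carbon carries a synchronicity of 0.84 at the transition state of the methoxymethyl member and a synchronicity of 0.83 at the transition state of the ethyl member.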